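`C[C:7](C#N)=[N+:8]=[N-:3].COC[C:1]#[N:6]`

Two groups sit on the diazo carbon C7 of `C[C:7](C#N)=[N+:8]=[N-:3]`: a methyl group and a cyano group. Next to C7 stands N8, which bears the formal positive charge, and the chain ends at N3, which bears the formal negative charge. The partner `COC[C:1]#[N:6]` has a methoxymethyl group on its cyano carbon C1, and N6 is the end of that cyano group.

The whole step, as drawn, is `C[C:7](C#N)=[N+:8]=[N-:3].COC[C:1]#[N:6]>>COC[C:1]1=[N:6][N:3]=[N:8][C@@:7]1(C)C#N`.

As drawn, from left to right, this step is a 1,3-dipolar cycloaddition of a diazo compound to a cyano group.

What changes in the drawing? Two new bonds form, C7-C1 and N3-N6, and the product holds a ring of five atoms: C1, N6, N3, N8 and C7. C7-N8 drops to a single bond. C1-N6 is drawn triple in the partner and double in the ring. C7 keeps its methyl group and its cyano group.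

How high is the barrier of this step? And how far does that number move from one kind of energy to the next?

A number needs a convention, and this text has one: unless something else is named, an energy here is an electronic energy at ωB97M-V/def2-TZVP on geometries from B3LYP-D3(BJ)/def2-SVP in the gas phase and a barrier is counted from the separated molecules. The calculation gives a 22.0 kcal/mol barrier above the separated molecules, in electronic energy at ωB97M-V/def2-TZVP//B3LYP-D3(BJ)/def2-SVP in the gas phase.

The bare electronic energy is the starting point. With zero-point energy, the step has a 22.9 kcal/mol barrier above the separated molecules, in electronic energy with zero-point energy at ωB97M-V/def2-TZVP//B3LYP-D3(BJ)/def2-SVP in the gas phase.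

The enthalpy of activation is the difference in enthalpy between the saddle point and the separated molecules, with the thermal energy of each included. For this step, enthalpy brings a 22.2 kcal/mol barrier above the separated molecules, in enthalpy at ωB97M-V/def2-TZVP//B3LYP-D3(BJ)/def2-SVP in the gas phase.

What happens with free energy? The computed value is a 36.0 kcal/mol barrier above the separated molecules, in free energy (harmonic, 1 atm) at ωB97M-V/def2-TZVP//B3LYP-D3(BJ)/def2-SVP in the gas phase. At the geometry level, going from electronic energy to free energy (harmonic, 1 atm) at B3LYP-D3(BJ)/def2-SVP in the gas phase raises the barrier, counted from the separated molecules, by 14.0 kcal/mol.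

The treatment of the low modes comes next, and it leads to a 36.5 kcal/mol barrier above the separated molecules, in free energy (low modes after Grimme, 1 atm) at ωB97M-V/def2-TZVP//B3LYP-D3(BJ)/def2-SVP in the gas phase.

The standard state remains to be varied. The harmonic treatment then gives a 34.1 kcal/mol barrier above the separated molecules, in free energy (harmonic, 1 M) at ωB97M-V/def2-TZVP//B3LYP-D3(BJ)/def2-SVP in the gas phase. With the low modes treated as before, the value is a 34.6 kcal/mol barrier above the separated molecules, in free energy (low modes after Grimme, 1 M) at ωB97M-V/def2-TZVP//B3LYP-D3(BJ)/def2-SVP in the gas phase.

Where does the step lead?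

The path ends with a -2.9 kcal/mol reaction energy between the minima at the two ends of the path, in electronic energy at ωB97M-V/def2-TZVP//B3LYP-D3(BJ)/def2-SVP in the gas phase.

The geometry level gives a 3.9 kcal/mol reaction energy between the minima at the two ends of the path, in electronic energy at B3LYP-D3(BJ)/def2-SVP in the gas phase.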